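`C1COC([C:9](C2OCCO2)=[CH:3][CH2:5][N:8]=[N+:2]=[N-:1])O1`

The bond to make is N1-C9 and the bond to break is N8-C5, in the reaction `C1COC([C:9](C2OCCO2)=[CH:3][CH2:5][N:8]=[N+:2]=[N-:1])O1>>C1COC([C:9](C2OCCO2)([N:1]=[N+:2]=[N-:8])[CH:3]=[CH2:5])O1`. As drawn, from left to right, this step is a [3,3]-sigmatropic shift of an allylic azide (Winstein rearrangement).

The reactant is an azide. Its three nitrogens form a chain from N8, which is bonded to the methylene carbon C5, through N2 to the end atom N1; N2 carries the formal positive charge and N1 the formal negative one. C5 is bonded to C3, a carbon with one hydrogen, and C3 is double-bonded to C9. C9 bears no hydrogen: it carries two identical five-membered dioxolane rings, each joined through the ring carbon that stands between its two oxygens. The reacting atoms make up a chain of six, N1, N2, N8, C5, C3 and C9, and the new bond joins its two ends.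

In the product, C9 holds four groups: the two dioxolane rings, C3 and N1. The azide hangs from C9 through N1, and N8 is now the end atom with the formal negative charge. C3-C9 drops to a single bond and C5-C3 rises to a double bond, which makes C5 the methylene end of a vinyl group on C9. The carbon that bears the azide has two hydrogens in the reactant and none in the product.

The geometries are those optimised in the gas phase, and a solvent model enters by single-point energies on them; as its zero a barrier has the reactant at its lowest located minimum; one level serves throughout, B3LYP-D3(BJ)/def2-SVP, and the energies are electronic. In the gas phase this step's barrier is 24.6 kcal/mol; in a conductor-like polarizable continuum model of acetonitrile it is 23.5 kcal/mol: the change of medium shifts the barrier by -1.1 kcal/mol. Across the 140 steps counted in this class, the same change of medium shifts the barrier by -1.7 kcal/mol in the median, and by -2.6 kcal/mol to -0.7 kcal/mol in eight of ten; this step is one of the counted; it lies within that span. With a further step of the class in view, the barrier in the gas phase less 1.7 kcal/mol serves as the estimate of the one in the conductor-like model of acetonitrile, the margin being 1.0 kcal/mol (so far does the span reach from its median); no error of a continuum model is in that margin, only the spread of the shift; at 1.0 kcal/mol the margin is over half of the median's 1.7 kcal/mol: the rule says which way the barrier shifts rather than how far. With this step's own numbers the rule reads 24.6 kcal/mol less 1.7 kcal/mol, or 22.9 kcal/mol; computed in the conductor-like model of acetonitrile, the barrier is 23.5 kcal/mol, so that 0.6 kcal/mol lies between the two, inside the margin; without the 1.7 kcal/mol of the rule the gap is 1.1 kcal/mol.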